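Look at what sits on and next to the reacting atoms in `N(c1ccc(SC(F)(F)F)c[c:1]1)(C(Nc1c(F)c(Cl)ccc1)=O)C[CH:3]=[CH2:4]>>c1c(c[c:1]2[C@@H:3]([CH2:4])CN(c2c1)C(Nc1cccc(Cl)c1F)=O)SC(F)(F)F`. On the left, C1 is a ring carbon of the aryl group; it has no hydrogen and, as drawn, carries the unpaired electron. The ring carbon beside C1 bears a nitrogen, and para to that nitrogen stands the trifluoromethylthio group. The same nitrogen carries a carbonyl group, linked through a second nitrogen to a ring with chlorine and fluorine on it. It also carries the allyl group: a methylene, then C3, then the terminal C4. In kind, the step is a five-membered ring closure by an aryl radical on an allyl group.

Which bonds have to change? C3-C1 forms, and C4-C3 falls to a single bond. No bond breaks, and on the right the unpaired electron sits on C4.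

So how far apart are C3 and C1 at the transition state? The computation gives C3-C1 of length 2.31 Å in the transition structure, beside a C3-C1 length of 1.52 Å at the product end of the path. And the double bond? Set the three pictures side by side: C4-C3 at 1.32 Å at the start of the path, C4-C3 at 1.34 Å in the transition structure and C4-C3 at 1.48 Å at the path's product end.

Now you can ask how high the climb is and where the step finishes. For the energies, numbers mean gas-phase free energy (298 K, 1 atm, Grimme's treatment of low modes), measured from the minimum on the reactant side. A neural network potential named OrbMol v2 yielded both energies and geometries. The step has a barrier of 2.4 kcal/mol. For its overall balance, you get a reaction energy that comes to -34.5 kcal/mol from the first minimum to the last. The barrier belongs to one starting conformer. The potential was trained to match ωB97M-V with def2-TZVPD.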